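`C[C:4](C)=[S+:6][O-:1].FC(F)(F)[C:5]#[CH:3]`

C4-C5 and O1-C3 are the two bonds to be made in `C[C:4](C)=[S+:6][O-:1].FC(F)(F)[C:5]#[CH:3]>>C[C:4]1(C)[S:6][O:1][CH:3]=[C:5]1C(F)(F)F`. No bond breaks outright: C4-S6 drops to a single bond, and C5-C3 drops from a triple to a double bond. S6-O1 is drawn as a single bond on both sides of the arrow. On the left, C4 carries two methyl groups and is doubly bonded to S6. S6 bears a formal positive charge and is singly bonded to O1, which bears a formal negative charge. The chain C4, S6, O1 therefore offers two ends, C4 and O1, and these are the atoms that take up new bonds. The partner `[CH:3]#[C:5]C(F)(F)F` is a terminal alkyne: C3 carries the lone hydrogen, and C5 carries the trifluoromethyl group. The product `C[C:4]1(C)[S:6][O:1][CH:3]=[C:5]1C(F)(F)F` shows which end goes where: C4 is joined to C5, the carbon with the trifluoromethyl group, and O1 is joined to C3, the carbon with the hydrogen. Walking round the atoms shows how the bonds balance. C4 gives up one bond to S6 and takes one to C5, and it ends as a saturated ring carbon holding both methyl groups. C5 gives up one bond to C3 and takes one to C4, and C3 gives up one bond to C5 and takes one to O1; these two carbons stay doubly bonded to each other. O1 goes from one bond to two and S6 from three bonds to two, so both formal charges vanish. As drawn, the product is a neutral ring of five atoms, running C4, S6, O1, C3, C5. C4-C5 and O1-C3 form in the same step, and at its saddle point the reacting atoms form a ring of five atoms. No structure was relaxed in a solvent: each number there rests on single points at the gas-phase geometries and is set against the gas phase; energies are electronic, at B3LYP-D3(BJ)/def2-SVP, the barrier counted from the complex of the two partners; 0.5 kcal/mol or less counts as about the same. The calculation gives this step a barrier of 17.9 kcal/mol in the gas phase. In acetonitrile the conductor-like model raises the barrier by 0.7 kcal/mol and SMD raises it by 0.3 kcal/mol: the second counts as about the same as in the gas phase. In toluene the conductor-like model raises the barrier by 0.4 kcal/mol and SMD raises it by 0.1 kcal/mol: both count as about the same as in the gas phase. Between the two solvents in the conductor-like model the barrier differs by 0.3 kcal/mol, which counts as about the same. The charges are IAO charges. The labelled atoms are the carbon C4, the sulfur S6 and the oxygen O1 of `C[C:4](C)=[S+:6][O-:1]` and the alkyne carbons C3 and C5 of `[CH:3]#[C:5]C(F)(F)F`, and the bonds that change at them are C4-C5, O1-C3, C4-S6, C5-C3 and S6-O1. At the transition state the labelled atoms bear 0.37 e less charge, signs aside, than at the reactant end of the path. Of every 100 steps computed alike whose labelled atoms bear over 0.10 e less charge, signs aside, at the transition state, acetonitrile in the conductor-like model lowers the barrier in 31, leaves it about the same in 36 and raises it in 33: this step is one of the 33 with the higher barrier; in SMD acetonitrile leaves this step's barrier about the same. Oxidised sulfur needs a larger basis than def2-SVP. This step's gas-phase barrier is better taken from ωB97M-V/def2-TZVP, which on the same geometries gives 25.0 kcal/mol.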